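How high is the barrier when an aryl radical meets the allyl group held on the neighbouring oxygen? The step as drawn is `[CH:6](COc1c(CC=C)cc(c(OC)[c:4]1)/C=C1\SC(N(C1=O)C)=O)=[CH2:1]>>[CH2:1][C@@H:6]1COc2c(cc(/C=C3/C(=O)N(C(S3)=O)C)c([c:4]12)OC)CC=C`. In kind, the step is a five-membered ring closure by an aryl radical on an allyl group. Reading the labels, C4 is the ring carbon that carries the radical, with no hydrogen on it; one neighbour bears the methoxy group and the other bears the oxygen of the allyloxy chain. In that chain the oxygen is joined to a methylene group, then to C6, the inner alkene carbon, and C6 is doubly bonded to the terminal carbon C1. The new bond is C6-C4, and no bond breaks as drawn. C1-C6 becomes a single bond, which leaves the radical on C1 in the product. The second allyl group and the sulfur-bearing ring take no part in the drawn change. Two questions are open: how close do C6 and C4 stand at the transition state, and how much has C1-C6 stretched there? The optimised saddle point has C6-C4 at 2.27 Å at the saddle point and a C1-C6 distance of 1.35 Å in the transition state. The reactant has C1-C6 measuring 1.32 Å at the path's start. The product has C1-C6 measuring 1.48 Å at the product end and a C6-C4 distance of 1.52 Å at the end of the path. The neural network potential OrbMol v2 produced energies and geometries. Values are gas-phase free energy (298 K, 1 atm, low modes treated after Grimme), measured from the minimum at the start of the path. With these geometries in hand, how high is the climb? The ring closure has a 3.9 kcal/mol barrier. And where does the step finish? The calculation assigns it a -29.5 kcal/mol reaction energy between the path's two minima. The path was traced from a single initial conformer. The potential was trained to match ωB97M-V in def2-TZVPD.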